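`[Rh+2:2]<-1<-2<-3<-4([O:5]C(C(C)(C)C)=[O:3])(<-[n:4]5n(C(C)C)c(=O)cc(c5-c5ccc(c[cH:6]5)OC)-c5ccc(OC)cc5)<-[c]5([c]1([c]4(C)[c-]3(C)[c]25C)C)C`

Through this step the ring of five methyl-bearing carbons stays on Rh2, the Rh2-N4 bond persists, and the heterocycle keeps its isopropyl group on the nitrogen beside N4, its carbonyl and its two methoxy-bearing aryl groups. `[Rh+2:2]<-1<-2<-3<-4([O:5]C(C(C)(C)C)=[O:3])(<-[n:4]5n(C(C)C)c(=O)cc(c5-c5ccc(c[cH:6]5)OC)-c5ccc(OC)cc5)<-[c]5([c]1([c]4(C)[c-]3(C)[c]25C)C)C>>[Rh+2:2]<-1<-2<-3<-4<-5(<-[c]6([c-]1([c]2([c]4(C)[c]36C)C)C)C)(<-[O:5]=C(C(C)(C)C)[OH:3])[c:6]1c(ccc(c1)OC)-c1c(cc(=O)n(C(C)C)[n:4]15)-c1ccc(OC)cc1` The step is a metalation of an aromatic carbon by rhodium, with the proton passed to a bound carboxylate. By the drawing, Rh2-C6 and H6-O3 form, and C6-H6 breaks. The origin of both geometries and energies is OrbMol v2, which is a neural network potential. At the start Rh2 bears pentamethylcyclopentadienyl and pivalate. The pivalate sits on the metal through O5, and N4 of the heterocycle completes the set of donors. At the start C6 is within reach of Rh2, a contact that is not drawn. The complex is a cation with one charge, treated without a counterion.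

The forecast was made blind, from a note on the starting form, the drawing and the kind of step, with no number in view. The forecaster judged the step a concerted metalation assisted by the carboxylate and reasoned that the existing contact between C6 and the metal left little reorganisation, which pointed to a moderate barrier, with the electron-rich carboxylate helping as an internal base. Against this the forecaster weighed the crowded methyl-rich ring, the twisted aryl that had to flatten into a five-membered metallacycle and the strain added by the neighbouring aryl, and allowed the methoxy group meta to C6 only a small electronic influence. For the product, the forecaster set a strong metal-aryl bond against the loss of the anionic oxygen donor, now a neutral acid held through its carbonyl, and judged that the two roughly cancelled, leaving the step slightly uphill. At the saddle point the forecaster pictured the metal-carbon bond as almost formed and the carbon-hydrogen bond as well stretched, with the proton about midway in transfer.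

OrbMol v2 imitates ωB97M-V/def2-TZVPD; a small network trained at that level on similar steps corrected the electronic energies. The start is the form with one arm of the carboxylate free, and the cost of getting there from the chelate is not counted. The measure is gas-phase electronic energy, from the starting minimum. The calculation shows a 15.7 kcal/mol barrier. A single starting conformer stands behind the barrier. For the barrier the guess was 14.0 kcal/mol, 1.7 kcal/mol too low. The second minimum sits 3.3 kcal/mol above the first. The profile also holds a return barrier of 12.4 kcal/mol. For the end minus the start the guess came to 1.0 kcal/mol, 2.3 kcal/mol too low. The electronic energies hold no zero-point energy, while a hydrogen moves in this step. At the saddle point Rh2-C6 comes to 2.23 Å; it is 2.58 Å in the first minimum and 2.05 Å in the second minimum. For Rh2-C6 at the saddle the forecast came to 2.21 Å, 0.02 Å too short. In the first minimum C6-H6 is 1.08 Å, at the transition state 1.35 Å. For C6-H6 at the saddle the forecast stood at 1.36 Å, 0.01 Å too long. At the transition state H6-O3 is 1.29 Å, in the second minimum 0.98 Å. In the end structure the acid remains on the metal through O5, with the former H6 on O3. Rh2-O5 is 2.06 Å in the first minimum, 2.11 Å in the transition structure and 2.17 Å in the second minimum. The five-membered ring runs through Rh2, N4 and C6. The angle N4-Rh2-C6 is 77° at the saddle and 77° in the second minimum. The angle O5-Rh2-C6 measures 99° in the transition state. The angle C6-H6-O3 is 164° in the transition state.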